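`[CH:5]#[N+:9][NH-:2].COC(=O)OC[C:3]#[CH:8]`

The question: how high is the barrier of this step, and which settings stand behind the number quoted for it?

The ring in which the bonds change holds five atoms, N2, N9, C5, C8 and C3, in the reaction `[CH:5]#[N+:9][NH-:2].COC(=O)OC[C:3]#[CH:8]>>COC(=O)OC[c:3]1[nH:2][n:9][cH:5][cH:8]1`. C5 is the carbon end of the first partner and N2 its nitrogen end, with N9 between them. C8 and C3 are the two carbons of the triple bond in the second partner. C3 carries the methylene group with the methyl carbonate, and C8 carries a hydrogen. The new bonds are C5-C8 and N2-C3. N9 bears a formal positive charge and N2 a formal negative charge, and the drawn product bears neither.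

As drawn, from left to right, this step is a 1,3-dipolar cycloaddition of a nitrile imine to an alkyne.

What is open? How high does the saddle point stand, where does it stand in each kind of energy, and from which zero does the count begin?

What follows is electronic energy at ωB97M-V/def2-TZVP on geometries from B3LYP-D3(BJ)/def2-SVP in the gas phase, with each barrier counted from the separated molecules, wherever nothing else is named. The calculation gives this step a barrier that comes to 6.5 kcal/mol above the separated molecules, in electronic energy at ωB97M-V/def2-TZVP//B3LYP-D3(BJ)/def2-SVP in the gas phase. The next kind of energy brings in the vibrations of the molecules at rest, and the saddle point has a barrier that comes to 7.6 kcal/mol above the separated molecules, in electronic energy with zero-point energy at ωB97M-V/def2-TZVP//B3LYP-D3(BJ)/def2-SVP in the gas phase.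

The enthalpy of activation is the difference in enthalpy between the transition state and the starting species. For this step it appears as a barrier that comes to 7.1 kcal/mol above the separated molecules, in enthalpy at ωB97M-V/def2-TZVP//B3LYP-D3(BJ)/def2-SVP in the gas phase. The barrier, counted from the separated molecules, moves by 0.6 kcal/mol when enthalpy takes the place of electronic energy at B3LYP-D3(BJ)/def2-SVP in the gas phase: the two values count as about the same.

Free energy comes next, and the step has a barrier that comes to 18.6 kcal/mol above the separated molecules, in free energy (harmonic, 1 atm) at ωB97M-V/def2-TZVP//B3LYP-D3(BJ)/def2-SVP in the gas phase. The treatment of the low modes is a further setting, and with it the climb stands at a barrier that comes to 19.3 kcal/mol above the separated molecules, in free energy (low modes after Grimme, 1 atm) at ωB97M-V/def2-TZVP//B3LYP-D3(BJ)/def2-SVP in the gas phase. The standard state is another, which gives a barrier that comes to 16.7 kcal/mol above the separated molecules, in free energy (harmonic, 1 M) at ωB97M-V/def2-TZVP//B3LYP-D3(BJ)/def2-SVP in the gas phase. With both settings in place, the saddle point has a barrier that comes to 17.4 kcal/mol above the separated molecules, in free energy (low modes after Grimme, 1 M) at ωB97M-V/def2-TZVP//B3LYP-D3(BJ)/def2-SVP in the gas phase.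

Every number up to here starts from the separated molecules. The two partners also form a complex, and that minimum at the reactant end of the path is a second zero. Counted from it, the step has a barrier that comes to 10.1 kcal/mol above the complex of the two partners, in electronic energy at ωB97M-V/def2-TZVP//B3LYP-D3(BJ)/def2-SVP in the gas phase. The same zero in free energy gives a barrier that comes to 13.1 kcal/mol above the complex of the two partners, in free energy (harmonic, 1 atm) at ωB97M-V/def2-TZVP//B3LYP-D3(BJ)/def2-SVP in the gas phase. Counted from the complex of the two partners the barrier in electronic energy at B3LYP-D3(BJ)/def2-SVP in the gas phase is 4.6 kcal/mol higher than counted from the separated molecules. One caution: in a basis of this size each partner borrows the other's basis functions once the two are close, which lowers the complex and the transition state by a few kcal/mol against the separated molecules (basis-set superposition).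

The path ends at `COC(=O)OCc1ccn[nH]1`, where the new ring is closed. The step has a -113.1 kcal/mol reaction energy between the minima at the two ends of the path, in electronic energy at ωB97M-V/def2-TZVP//B3LYP-D3(BJ)/def2-SVP in the gas phase. The path shows a -112.1 kcal/mol reaction energy between the minima at the two ends of the path, in electronic energy at B3LYP-D3(BJ)/def2-SVP in the gas phase.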